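Let us start with what the drawing gives us. On the left we have `C[C:10](=[O:4])[CH:5]=[C:1]=[O:8]`, where a methyl group sits on C10, O4 sits on C10 as a carbonyl oxygen, and C5 links C10 to C1, the ketene carbon that holds O8. Beside it stands `[CH:2]#[C:6]C(=O)OCC`, with the ethyl ester group on C6 and a hydrogen on C2, the two ends of the triple bond. With labels, we write the whole step as `C[C:10](=[O:4])[CH:5]=[C:1]=[O:8].CCOC(=O)[C:6]#[CH:2]>>CCOC(=O)[c:6]1[o:4][c:10](C)[cH:5][c:1](=[O:8])[cH:2]1`.

The step drawn here, read from left to right, is a [4+2] cycloaddition of an alpha-oxoketene with an alkyne to a 4H-pyran-4-one.

Two bonds form, O4-C6 and C1-C2. O8 stays on C1 as the ketone of the product. The product holds a ring of six atoms.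

The forecaster reasoned that C1 would be the electrophilic centre of the ketene partner and O4 its nucleophilic end. The forecaster mistakenly reasoned that the ester would make C6 the electrophilic alkyne carbon and C2 the nucleophilic one, when in fact the ester makes the far carbon, C2, the electrophilic one. From that mistaken premise the forecaster took the polarity to be matched, and expected that this and the linear ketene would help the barrier, but it thought an alkyne a less reactive partner than an alkene. The forecaster reasoned that two pi bonds would be traded for two sigma bonds. It expected the released ketene destabilization and the conjugation of the new ring to make the step strongly downhill.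

Now we fix the convention: barriers are counted from the separated molecules; unless something else is named they are given in electronic energy, in the gas phase, at ωB97M-V/def2-TZVP//B3LYP-D3(BJ)/def2-SVP. For the saddle point, the calculation gives a 24.0 kcal/mol barrier in electronic energy above the separated molecules at ωB97M-V/def2-TZVP//B3LYP-D3(BJ)/def2-SVP in the gas phase. The blind forecast of 23.0 kcal/mol for the barrier in electronic energy above the separated molecules at ωB97M-V/def2-TZVP//B3LYP-D3(BJ)/def2-SVP in the gas phase was 1.0 kcal/mol too low, which counts as a hit.

Let us walk along the kinds of energy from there. The first entry beside the bare number is a 24.8 kcal/mol barrier in electronic energy with zero-point energy above the separated molecules at ωB97M-V/def2-TZVP//B3LYP-D3(BJ)/def2-SVP in the gas phase. Next on the ladder stands a 24.4 kcal/mol barrier in enthalpy above the separated molecules at ωB97M-V/def2-TZVP//B3LYP-D3(BJ)/def2-SVP in the gas phase.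

Free energy comes after that. The free energy of activation is the gap in free energy between the saddle point and the starting molecules, and it is the quantity that enters a rate constant. We write down a 36.9 kcal/mol barrier in free energy (harmonic, 1 atm) above the separated molecules at ωB97M-V/def2-TZVP//B3LYP-D3(BJ)/def2-SVP in the gas phase. The treatment of the low modes then brings us to a 38.2 kcal/mol barrier in free energy (low modes after Grimme, 1 atm) above the separated molecules at ωB97M-V/def2-TZVP//B3LYP-D3(BJ)/def2-SVP in the gas phase. The standard state comes next, with a 35.0 kcal/mol barrier in free energy (harmonic, 1 M) above the separated molecules at ωB97M-V/def2-TZVP//B3LYP-D3(BJ)/def2-SVP in the gas phase. The final entry of this ladder is a 36.3 kcal/mol barrier in free energy (low modes after Grimme, 1 M) above the separated molecules at ωB97M-V/def2-TZVP//B3LYP-D3(BJ)/def2-SVP in the gas phase.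

Now we keep the geometries and change the method. The barrier in electronic energy above the separated molecules in the gas phase, always with the saddle point and the minima on both sides as optimised at B3LYP-D3(BJ)/def2-SVP, comes to 15.2 kcal/mol at B3LYP-D3(BJ)/def2-SVP, 25.4 kcal/mol at M06-2X/def2-TZVP, 21.3 kcal/mol at ωB97X-D/def2-SVP and 24.0 kcal/mol at ωB97M-V/def2-TZVP. We mark two of the steps between those numbers on the board. In electronic energy in the gas phase, the change from B3LYP-D3(BJ)/def2-SVP to M06-2X/def2-TZVP//B3LYP-D3(BJ)/def2-SVP raises the barrier, counted from the separated molecules, by 10.2 kcal/mol. In electronic energy in the gas phase, the change from B3LYP-D3(BJ)/def2-SVP to ωB97X-D/def2-SVP//B3LYP-D3(BJ)/def2-SVP raises the barrier, counted from the separated molecules, by 6.1 kcal/mol.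

Where does the step lead? We find a reaction energy in electronic energy between the minima at the two ends of the path at ωB97M-V/def2-TZVP//B3LYP-D3(BJ)/def2-SVP in the gas phase that comes to -56.2 kcal/mol. We also note a reaction energy in electronic energy between the minima at the two ends of the path at B3LYP-D3(BJ)/def2-SVP in the gas phase that comes to -59.6 kcal/mol. The calculation adds a reaction energy in electronic energy between the separate, relaxed molecules of the two sides at ωB97M-V/def2-TZVP//B3LYP-D3(BJ)/def2-SVP in the gas phase that comes to -60.1 kcal/mol. The blind forecast of -55.0 kcal/mol for the reaction energy in electronic energy between the separate, relaxed molecules of the two sides at ωB97M-V/def2-TZVP//B3LYP-D3(BJ)/def2-SVP in the gas phase was 5.1 kcal/mol too high.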